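What could the forecaster see, and what not? It saw two structures and the list of bonds that change, and it saw no number of the calculation. The reaction as drawn is `C[CH:3](C)[CH:5]=O.N/[CH:7]=[CH:1]\N>>C[CH:3](C)[CH:7](N)[CH:1](N)[CH:5]=O`. Partner A is `C[CH:3](C)[CH:5]=O`, which bears C3 and C5, and partner B is `N/[CH:7]=[CH:1]\N`, which bears C1 and C7.

What can be read off these drawings? In partner A, C3 is the isopropyl carbon and is bonded to C5, the formyl carbon. In partner B, C1 and C7 share a double bond, and each of them carries an amino group. In the product C3 is bonded to C7 and C5 is bonded to C1, so the two new bonds are C3-C7 and C5-C1. C3-C5 breaks, and C1-C7 drops to a single bond. Partner B thus ends up between C3 and C5. At the transition state the reacting atoms form a ring of four atoms.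

What would such an exchange cost? The forecaster reasoned that a four-centre exchange would be costly because a strong sigma bond would have to break while the new bonds were only partly formed. It thought the two amino groups could lower that cost. The forecaster argued that C1 should attack C5 in an aldol-like fashion. It pictured C3 migrating across to C7 in the same event. The forecaster concluded that the need to break C3-C5 in a single step would still keep the cost up. The forecaster guessed a figure for the barrier on this reasoning.

And what would the saddle point look like? The forecaster expected C5-C1 to be the advanced bond because the nucleophilic attack should lead the process. It expected C3-C5 to be clearly stretched at that point. The forecaster guessed a distance for each of these two bonds. The forecaster judged that the saddle would sit roughly midway along the path and would count as central.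

Each of these questions now needs its number. A height means nothing until its convention is fixed: the level is ωB97M-V/def2-TZVP//B3LYP-D3(BJ)/def2-SVP in the gas phase and the energies are given in electronic energy, unless something else is named; a barrier is counted from the complex of the two partners. How high, then, is the saddle point? Keeping the structures of the saddle point and of the minima on both sides as B3LYP-D3(BJ)/def2-SVP gave them, the barrier in electronic energy above the complex of the two partners in the gas phase is 56.7 kcal/mol at B3LYP-D3(BJ)/def2-SVP, 60.3 kcal/mol at M06-2X/def2-TZVP and 60.0 kcal/mol at ωB97M-V/def2-TZVP. The blind forecast of 52.0 kcal/mol for the barrier in electronic energy above the complex of the two partners at ωB97M-V/def2-TZVP//B3LYP-D3(BJ)/def2-SVP in the gas phase was 8.0 kcal/mol too low. Against that climb the calculation sets a reaction energy of -10.1 kcal/mol in electronic energy between the minima at the two ends of the path at ωB97M-V/def2-TZVP//B3LYP-D3(BJ)/def2-SVP in the gas phase.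

Next comes the geometry, one bond at a time. Take C5-C1: the path ends with a C5-C1 distance of 1.52 Å at the product end of the path, and the optimised saddle point has a C5-C1 distance of 1.57 Å at the transition state. The forecast of 2.05 Å for C5-C1 was 0.48 Å too long. What of the bond that has to break? The path opens with a C3-C5 distance of 1.51 Å at the reactant end of the path, and the saddle point has a C3-C5 distance of 2.04 Å at the transition state. The forecast of 2.15 Å for C3-C5 was 0.11 Å too long, which counts as a hit. One new bond remains to be measured. The computed saddle point has a C3-C7 distance of 2.59 Å, and the path closes with a C3-C7 distance of 1.56 Å at the product end of the path.

Distances alone leave open how much bonding is present, and the same goes for where the electrons are. For both, a convention has to be named: charges are IAO charges and bond orders are Wiberg bond orders in the IAO basis, at B3LYP-D3(BJ)/def2-SVP. Has charge passed between the two molecules? In the calculation, partner A has taken up 0.52 e of charge at the transition state, and partner B has given up 0.52 e of charge at the transition state. For C5 the computed values are 0.28 e on C5 at the reactant end of the path and 0.18 e on C5 at the transition state. For C7 they are -0.07 e on C7 at the reactant end of the path and 0.10 e on C7 at the transition state.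

What do the bond orders say? The saddle point carries a bond order of 0.85 for C5-C1, a bond order of 0.50 for C3-C5 and a bond order of 0.18 for C3-C7. The bond between the two carbons of partner B has a bond order of 1.03 for C1-C7. Is there an intermediate to look for, and in what sequence do the bonds move? Along the path the bonds change in one stage. Along the path C5-C1 changes before C3-C7, and along the path C5-C1 changes before C3-C5.

How far has each bond come at the saddle point? C5-C1 has covered 88% of the way to its product bond order at the transition state. C3-C5 has covered 49% of the way to its product bond order, and C3-C7 has covered 18% of the way to its product bond order. The three forming and breaking bonds have made 52% of their change in bond order on average. Where on the path, then, does the saddle point stand? The blind forecast that the transition state would be central holds: this is a central transition state.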